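The reactant `Clc1cccc(/[CH:9]=[CH:3]/[CH2:1][O:8][C:6]#[N:7])c1` carries a cyanate group on a methylene carbon. That carbon, C1, is bonded to the oxygen O8 on one side and to the alkene carbon C3 on the other. C3 is doubly bonded to C9, and C9 bears the aryl ring, whose chlorine stands in the meta position. Beyond O8 come the cyanate carbon C6 and the terminal nitrogen N7, joined by a triple bond as drawn. In the product `Clc1cccc([C@@H:9]([N:7]=[C:6]=[O:8])[CH:3]=[CH2:1])c1` the nitrogen sits on C9, next to the aryl ring, and the vinyl group made of C3 and C1 hangs from that same carbon. Read off the two drawings, N7-C9 forms and O8-C1 breaks. C1-C3 rises to a double bond, while C3-C9 drops to a single bond. C6-O8 rises to a double bond and C6-N7 drops from a triple to a double bond, so the cyanate becomes an isocyanate. The reacting atoms N7, C6, O8, C1, C3 and C9 form a ring of six atoms at the transition state.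

What would one expect from these structures alone? The forecaster reasoned that the isocyanate unit should be much more stable than the cyanate, so that the transition state should lie toward the reactant side. The forecaster thought the cyanate a good leaving fragment and the nitrogen end small, and it reasoned that the path should therefore pass over one transition state with no intermediate. The forecaster judged the carbon-oxygen bond at C1 to be weak and polarized and the cyanate nitrogen to be a poor nucleophile, so the breaking should run ahead of the forming. The forecaster argued that losing the conjugation of ring and alkene should add to the barrier, while the ring could still spread positive charge building on C9.

Two conventions are needed to follow the path. On energies, what follows is electronic energy at B3LYP-D3(BJ)/def2-SVP in the gas phase wherever nothing else is named, with each barrier counted from the minimum at the reactant end of the path. On bonds, by bond order is meant the Wiberg bond order in the IAO basis.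

The place to look near the reactant end is the pair of atoms on either side of the six-atom array, N7 facing C9 and O8 still on C1: 1% into the stretch of the path in which the bonds change, the electronic energy at B3LYP-D3(BJ)/def2-SVP in the gas phase stands at 6.0 kcal/mol above the minimum at the reactant end of the path; N7-C9 is 2.78 Å long (bond order 0.02), O8-C1 is 1.56 Å long (0.77).

Where does the top of the path lie? In the calculation, the transition state lies at 32% of the stretch of the path in which the bonds change. The climb to it is a barrier in electronic energy above the minimum at the reactant end of the path at B3LYP-D3(BJ)/def2-SVP in the gas phase that comes to 13.3 kcal/mol. On the same geometries the second level gives a barrier in electronic energy above the minimum at the reactant end of the path at ωB97M-V/def2-TZVP//B3LYP-D3(BJ)/def2-SVP in the gas phase that comes to 18.3 kcal/mol. For the height, the blind forecast of 24.0 kcal/mol for the barrier in electronic energy above the minimum at the reactant end of the path at B3LYP-D3(BJ)/def2-SVP in the gas phase lies 10.7 kcal/mol over the calculated value. The blind forecast that the transition state would be early does not hold: judged by how far the bond changes have come, the transition state is central.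

Do the two sigma bonds change as a pair or in turn? The computed progress shows that O8-C1 is half changed at 23% of the stretch of the path in which the bonds change, whereas N7-C9 is half changed at 66% of that stretch. Concerning the sequence, the blind forecast that O8-C1 would change before N7-C9 along the path holds: along the path O8-C1 changes before N7-C9.

Beyond the top the thing to watch is the nitrogen settling on the benzylic carbon and the oxygen leaving the methylene end: 76% into the stretch of the path in which the bonds change, the electronic energy at B3LYP-D3(BJ)/def2-SVP in the gas phase stands at 0.6 kcal/mol above the minimum at the reactant end of the path; N7-C9 is 1.83 Å long (bond order 0.63), O8-C1 is 2.63 Å long (0.04).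

As to the form of the whole path, the blind forecast that the path would run in one stage holds: the path runs in one stage.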